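The problem as it is set: take `CC(C)(N)[CH:9]([OH:6])[CH:7]=[O:3]>>CC(C)(N)[C:9](=[O:6])[CH2:7][OH:3]`, a hydroxy aldehyde that rearranges within one molecule to a hydroxy ketone. How high is the barrier, and what is the reaction energy? Energies are given in electronic energy at B3LYP-D3/TZVP in the gas phase, unless something else is named, and a barrier is counted from the reactant as the data set optimised it on its own. The energies are the RGD1 data set's own, at B3LYP-D3/TZVP; the set assigned the saddle point to this reaction with a trained classifier and reports no path followed from it at a DFT level; bond orders and charges are ours, at B3LYP-D3(BJ)/def2-SVP on the data set's geometries.

I read the structures before anything else. In the reactant, C9 carries H9 and the hydroxyl oxygen O6, and O6 carries H6. Next to C9 sits the aldehyde carbon C7 with its double bond to O3. In the product the former H9 sits on C7 and the former H6 sits on O3. I commit to four bonds. C9-H9 breaks. C7-H9 forms. O6-H6 breaks. O3-H6 forms. C9-O6 rises to a double bond. C7-O3 drops to a single bond. Nothing leaves and nothing joins, so it is one molecule on each side. The reacting atoms H9, C9, O6, H6, O3 and C7 make a ring of six at the saddle point.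

Now, what would one expect for the height? The forecaster reasoned that both hydrogens must shift within one neutral arrangement with nothing else taking part. It pictured one hydrogen bridging the two carbons as a hydride, and it pictured the other as a proton held between the two oxygens. It mistakenly took the two shifts to run in opposite senses over the same carbon-carbon bond (both in fact run from the C9 side to the C7 side), and so reasoned that charge should separate at the saddle point. The forecaster thought the carbon bearing the amino group and two methyl groups should help the emerging ketone somewhat. It judged that the main cost would be the bridging and the partial breaking of two single bonds, so the climb was expected to be steep.

For this case the calculation gives a 41.0 kcal/mol barrier in electronic energy at B3LYP-D3/TZVP in the gas phase (above the reactant as the data set optimised it on its own). On the height: the blind forecast of 48.0 kcal/mol for the barrier in electronic energy at B3LYP-D3/TZVP in the gas phase (above the reactant as the data set optimised it on its own) came out 7.0 kcal/mol too high.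

Next question: where does H6 stand between the two oxygens? The forecaster expected a roughly even sharing of the proton. It guessed that H6 would sit somewhat closer to O6 than to O3, since it thought O3 would still be short of a hydroxyl oxygen.

The saddle point of the calculation shows an O6-H6 distance of 1.04 Å at the transition state and an O3-H6 distance of 1.66 Å. On the breaking side: the forecast of 1.18 Å for O6-H6 came out 0.14 Å too long, which counts as a hit. On the forming side: the forecast of 1.28 Å for O3-H6 came out 0.38 Å too short.

How far has each bond come? I need a definition here: bond orders are Wiberg bond orders in the IAO basis and charges are IAO charges, at B3LYP-D3(BJ)/def2-SVP on the data set's geometries. For the oxygen pair, O6-H6 has made 21% of its change in bond order at the transition state, and O3-H6 has made 19% of its change in bond order. For the carbon pair, C9-H9 has made 69% of its change in bond order, and C7-H9 has made 58% of its change in bond order. Setting a carbon bond beside an oxygen bond: at the transition state, C9-H9 is further along than O6-H6. The other H9 bond set beside the new O3 bond: at the transition state, O3-H6 is less advanced than C7-H9.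

What about the charge on the hydrogen between the carbons? The calculation finds H9 with a charge of 0.12 e at the transition state and H6 with a charge of 0.34 e.

Last question: what is the balance of the two sides? An aldehyde is traded for a ketone, and the count of bonds to hydrogen stays the same. The calculation gives a reaction energy of -2.9 kcal/mol in electronic energy at B3LYP-D3/TZVP in the gas phase (between the molecules of the two sides, each as the data set optimised it on its own). For the way back it gives a reverse barrier of 43.9 kcal/mol in electronic energy at B3LYP-D3/TZVP in the gas phase (above the product as the data set optimised it on its own).

The answer: a barrier of 41.0 kcal/mol in electronic energy at B3LYP-D3/TZVP in the gas phase (above the reactant as the data set optimised it on its own); a reaction energy of -2.9 kcal/mol in electronic energy at B3LYP-D3/TZVP in the gas phase (between the molecules of the two sides, each as the data set optimised it on its own).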